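In `C[C-:5]=[NH2+:1].C#C[CH:4](C)O>>C#C[C:4](C)(O)[CH:5](C)[NH2:1]` the bonds to be made are C4-C5 and C5-H4, and the bond to be broken is C4-H4. The bonds that change in this step: a carbon-carbon bond forms, a carbon-hydrogen bond forms, a carbon-hydrogen bond breaks and a carbon-nitrogen double bond becomes a single bond; the members of its class, steps that start from two molecules, drawn from a public data set and recomputed here, share this pattern. Of a structure only the changing bonds, and which of them have an atom in common, decide on membership; 10 non-hydrogen atoms is the largest member's size.

What does each molecule bring to these bonds? The first molecule, `C[C-:5]=[NH2+:1]`, is a unit of two carbons. Its C5 carries a methyl group and a formal negative charge, holds no hydrogen, and is doubly bonded to N1, which carries two hydrogens and a formal positive charge. The second molecule, `C#C[CH:4](C)O`, is an alcohol. Its C4 has four substituents: an ethynyl group, a methyl group, a hydroxyl group and H4.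

Where do the changes fall? The three atoms C4, C5 and H4 carry every bond that is made or broken: C5 is the shared end of both new bonds, and C4 stands in one new bond and in the broken one. At the saddle point these three atoms form a ring of three, and N1 lies outside it. C5-N1 drops to a single bond.

What is new in the product? In `C#C[C:4](C)(O)[CH:5](C)[NH2:1]`, C4 bears C5 where it held H4, C5 bears the former H4 as its one hydrogen, and N1 is an uncharged amino group, with both formal charges gone.

B3LYP-D3(BJ)/def2-SVP for energies, geometries and harmonic frequencies alike, ideal gases at 298.15 K and 1 atm each; in this class two molecules meet at the saddle point, and barriers count from the separated molecules. From electronic to Gibbs free energy a barrier adds three changes: zero-point energy, thermal enthalpy, and entropy times minus the temperature. This step's barrier goes from 5.9 kcal/mol in electronic energy to 15.6 kcal/mol in free energy: by +9.7 kcal/mol. Two molecules become one unit at the saddle point, so free motion turns into vibration: the entropy term alone comes to +11.7 kcal/mol. Over 38 counted steps of the class: a median correction of +9.3 kcal/mol, +7.8 kcal/mol to +10.6 kcal/mol for four in five; this step's correction lies inside that range. On a further step of the class add 9.3 kcal/mol to the electronic barrier and keep a margin of 1.5 kcal/mol: that held in at least four of five counted steps. The rule's answer for this step is 15.2 kcal/mol, the calculated barrier 15.6 kcal/mol; they part by 0.4 kcal/mol: inside the margin. B3LYP-D3(BJ)/def2-SVP puts this step's electronic barrier too low: on the same geometries ωB97M-V/def2-TZVP gives 17.9 kcal/mol.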